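Student: Which bonds change in this step, and how high is its barrier?

Tutor: Start with the drawing and the groups on the reacting atoms: `CC(=O)[N-:7]/[N+:5](C)=[N:2]/C.C=CC[CH:6]=[CH2:1]>>C=CC[C@@H:6]1[N:2](C)[N:5](C)[N:7](C(C)=O)[CH2:1]1`. The step drawn here, read from left to right, is a 1,3-dipolar cycloaddition of an azimine to an alkene. The azimine is a chain of three nitrogens. N7, at one end, carries the formal negative charge and an acetyl group. N5, in the middle, carries the formal positive charge and a methyl group. N2, at the other end, carries a methyl group and is joined to N5 by a double bond. The alkene partner is a five-carbon chain with a double bond at each end. The double bond that reacts is C6-C1: C1 is a terminal methylene carbon, and C6 carries one hydrogen and the allyl group. N2-C6 forms and N7-C1 forms in the same step. N2-N5 drops to a single bond, and C6-C1 drops to a single bond. The product has a new five-membered ring of C6, N2, N5, N7 and C1 and carries no formal charge. C6 is now a stereocentre, and C1 is a ring methylene.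

Measured from the separated molecules, the two barriers share one level, B3LYP-D3(BJ)/def2-SVP in the gas phase, which also gave geometries and harmonic frequencies; in this class two molecules meet at the saddle point. Vibrations keep half a quantum each even at absolute zero: the zero-point energy; its change on the way to the saddle point goes into the barrier. This step's barrier: 7.3 kcal/mol in electronic energy, 9.0 kcal/mol with zero-point energy; the correction is +1.7 kcal/mol. In the 198 steps counted for this class the median correction is +1.6 kcal/mol, four in five from +1.2 kcal/mol to +2.0 kcal/mol; this step's correction lies inside that range. On a further step of the class add 1.6 kcal/mol to the electronic barrier and keep a margin of 0.4 kcal/mol: that held in at least four of five counted steps. Here: 7.3 kcal/mol plus 1.6 kcal/mol makes 8.9 kcal/mol, against 9.0 kcal/mol computed: 0.1 kcal/mol apart, inside the margin. The path computed for this step runs through the endo saddle point. On the same geometries the more reliable ωB97M-V/def2-TZVP gives this step an electronic barrier of 15.1 kcal/mol.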